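I start with the drawing: `Br[C:5]#[N+:2][O-:6].CS(=O)(=O)[C:9](C)=[CH2:3]>>CS(=O)(=O)[C@@:9]1(C)[C:5](Br)=[N:2][O:6][CH2:3]1`. Which groups sit on the reacting atoms? C5 carries a bromine and is triply bonded to N2. N2 carries O6, with the formal plus on N2 and the formal minus on O6. In the other molecule, C9 carries a methyl group and a methylsulfonyl group. C3 is the methylene end of the double bond, and it has no substituent of its own.

Now the right-hand side. C5 is joined to C9. O6 is joined to C3. So two bonds form, C5-C9 and O6-C3, C9-C3 drops to a single bond, and C5-N2 drops to a double bond. The bromine stays on C5, the methyl and methylsulfonyl groups stay on C9, and a ring of five atoms closes.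

The step drawn here, read from left to right, is a 1,3-dipolar cycloaddition of a nitrile oxide to an alkene.

I have the step, so I turn to its height. How high does the saddle point stand above the two separated molecules? How far does that number move when the same geometries meet another level? What does a continuum around the molecules do to it? And where does the step land?

I need an energy now. Energies are given in electronic energy at ωB97M-V/def2-TZVP//B3LYP-D3(BJ)/def2-SVP in the gas phase and a barrier is counted from the separated molecules, unless something else is named. For this saddle point the calculation gives a barrier of 9.9 kcal/mol above the separated molecules, in electronic energy at ωB97M-V/def2-TZVP//B3LYP-D3(BJ)/def2-SVP in the gas phase.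

I keep the geometries and change only the level. The barrier in electronic energy above the separated molecules in the gas phase, always with the saddle point and the minima on both sides as optimised at B3LYP-D3(BJ)/def2-SVP, comes to 3.6 kcal/mol at B3LYP-D3(BJ)/def2-SVP, 2.6 kcal/mol at B3LYP-D3(BJ)/6-31G(d), 13.3 kcal/mol at M06-2X/def2-TZVP, 13.5 kcal/mol at ωB97X-D/def2-TZVP and 9.9 kcal/mol at ωB97M-V/def2-TZVP.

I take the shifts one at a time, each from the level of the geometry. With B3LYP-D3(BJ)/def2-SVP as the reference, B3LYP-D3(BJ)/6-31G(d)//B3LYP-D3(BJ)/def2-SVP moves the barrier, counted from the separated molecules, by no more than 1.0 kcal/mol, in electronic energy in the gas phase: the two values count as about the same. Then, with B3LYP-D3(BJ)/def2-SVP as the reference, M06-2X/def2-TZVP//B3LYP-D3(BJ)/def2-SVP gives a barrier, counted from the separated molecules, that is 9.7 kcal/mol higher, in electronic energy in the gas phase. The third of them: with B3LYP-D3(BJ)/def2-SVP as the reference, ωB97X-D/def2-TZVP//B3LYP-D3(BJ)/def2-SVP gives a barrier, counted from the separated molecules, that is 9.9 kcal/mol higher, in electronic energy in the gas phase.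

Now the continuum, one solvent and one model at a time. In the opening case, the barrier, counted from the separated molecules, rises by 2.4 kcal/mol on the way from the gas phase into a conductor-like polarizable continuum model of acetonitrile, at B3LYP-D3(BJ)/def2-SVP, in electronic energy. With the second model of that solvent, the barrier, counted from the separated molecules, rises by 1.1 kcal/mol on the way from the gas phase into the SMD (solvation model based on density) continuum model of acetonitrile, at B3LYP-D3(BJ)/def2-SVP, in electronic energy. I move on to the other solvent, and the barrier, counted from the separated molecules, rises by 1.3 kcal/mol on the way from the gas phase into a conductor-like polarizable continuum model of toluene, at B3LYP-D3(BJ)/def2-SVP, in electronic energy. Its second model completes the set: the barrier, counted from the separated molecules, rises by 1.1 kcal/mol on the way from the gas phase into the SMD (solvation model based on density) continuum model of toluene, at B3LYP-D3(BJ)/def2-SVP, in electronic energy.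

That leaves the landing point, the closed ring. The step has a reaction energy of -38.4 kcal/mol between the minima at the two ends of the path, in electronic energy at B3LYP-D3(BJ)/def2-SVP in the gas phase. The path shows a reaction energy of -45.5 kcal/mol between the minima at the two ends of the path, in electronic energy at ωB97M-V/def2-TZVP//B3LYP-D3(BJ)/def2-SVP in the gas phase.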